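`CC[CH:4]=[N+:3]=[N-:7].C1COC([C:2]#[CH:1])O1`

How high is the barrier of this step, and how far does the number differ from one level of theory to the next?

Let us start from the ring of atoms in which the bonds change: at the saddle point the reacting atoms form a ring of five, C4, N3, N7, C1 and C2, and you can find each of them in the step as drawn, `CC[CH:4]=[N+:3]=[N-:7].C1COC([C:2]#[CH:1])O1>>CC[C@H:4]1[N:3]=[N:7][CH:1]=[C:2]1C1OCCO1`. As drawn, from left to right, this step is a 1,3-dipolar cycloaddition of a diazo compound to an alkyne.

On the left, C4 carries an ethyl group and a hydrogen and is bonded to N3, and N3 is bonded to the end nitrogen N7. In the other partner, C1 is the alkyne carbon with the hydrogen, and C2 carries the ring with the two oxygen atoms. Two bonds form, C4-C2 and N7-C1. C4-N3 is drawn double on the left and single on the right; C2-C1 is drawn triple on the left and double on the right.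

Two questions are now open. How high is the saddle point, and how much energy separates the two ends of the path? The saddle point and the minima on both sides were optimised at B3LYP-D3(BJ)/def2-SVP, and every other level here is a single point on those geometries. Here the level is B3LYP-D3(BJ)/def2-SVP in the gas phase, energies are told in electronic energy and a barrier is measured from the complex of the two partners, save where something else is named. Our first answer is a 13.5 kcal/mol barrier at B3LYP-D3(BJ)/def2-SVP in the gas phase, in electronic energy, above the complex of the two partners. The second answer is a -54.7 kcal/mol reaction energy at B3LYP-D3(BJ)/def2-SVP in the gas phase, in electronic energy, between the minima at the two ends of the path.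

What does the level without the dispersion term give? The calculation now arrives at a 16.4 kcal/mol barrier at B3LYP/def2-SVP//B3LYP-D3(BJ)/def2-SVP in the gas phase, in electronic energy, above the complex of the two partners. Beside that barrier stands a -51.7 kcal/mol reaction energy at B3LYP/def2-SVP//B3LYP-D3(BJ)/def2-SVP in the gas phase, in electronic energy, between the minima at the two ends of the path. At B3LYP-D3(BJ)/def2-SVP, in electronic energy, the D3(BJ) dispersion term lowers the barrier, counted from the complex of the two partners, by 2.9 kcal/mol.

Now keep the dispersion term and change the basis set: what comes out? The calculation comes to a 14.7 kcal/mol barrier at B3LYP-D3(BJ)/def2-TZVP//B3LYP-D3(BJ)/def2-SVP in the gas phase, in electronic energy, above the complex of the two partners. With it goes a -50.1 kcal/mol reaction energy at B3LYP-D3(BJ)/def2-TZVP//B3LYP-D3(BJ)/def2-SVP in the gas phase, in electronic energy, between the minima at the two ends of the path. With B3LYP-D3(BJ)/def2-SVP as the reference, B3LYP-D3(BJ)/def2-TZVP//B3LYP-D3(BJ)/def2-SVP gives a barrier, counted from the complex of the two partners, that is 1.2 kcal/mol higher, in electronic energy in the gas phase.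

One level remains, with another functional on that same basis set: what does it give? Here the answer is a 17.2 kcal/mol barrier at ωB97X-D/def2-TZVP//B3LYP-D3(BJ)/def2-SVP in the gas phase, in electronic energy, above the complex of the two partners. Alongside stands a -56.9 kcal/mol reaction energy at ωB97X-D/def2-TZVP//B3LYP-D3(BJ)/def2-SVP in the gas phase, in electronic energy, between the minima at the two ends of the path. With B3LYP-D3(BJ)/def2-SVP as the reference, ωB97X-D/def2-TZVP//B3LYP-D3(BJ)/def2-SVP gives a barrier, counted from the complex of the two partners, that is 3.7 kcal/mol higher, in electronic energy in the gas phase.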